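Two bonds have to be made in `C/[CH:5]=[N+:9](/C)[O-:4].FC(F)[C:1](C1CC1)=[O:2]>>C[C@@H:5]1[N:9](C)[O:4][C@:1](C(F)F)(C2CC2)[O:2]1`: C5-O2 forms and O4-C1 forms. C5-N9 drops to a single bond. O2-C1 drops to a single bond. I check both ends of the drawing. On the left, N9 carries the plus charge and O4 the minus charge. C5 bears a methyl group and a hydrogen, and N9 bears a methyl group of its own. In the partner, C1 bears the difluoromethyl group and the cyclopropyl ring. On the right, both charges are gone. C5, N9, O4, C1 and O2 make up a five-membered ring, and C1 is now bonded to both O2 and O4.

The step drawn here, read from left to right, is a 1,3-dipolar cycloaddition of a nitrone to a carbonyl group.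

Now I fix the structures. The saddle point and the minima on both sides were optimised at B3LYP-D3(BJ)/def2-SVP in the gas phase. Every other level I use here is a single point on those structures. The transition state is endo: the difluoromethyl group on C1 points to the side of N9, the dipole's middle atom.

Three questions are open. How high is the barrier at the geometry's own level? What is the reaction energy there? How far does each number differ at the other levels? I settle the order of work now: the basis set comes next, then the other functionals, one after another.

The level is B3LYP-D3(BJ)/def2-SVP in the gas phase, the energies are given in electronic energy and a barrier is counted from the separated molecules, unless something else is named. The calculation gives a barrier that comes to 4.9 kcal/mol above the separated molecules, in electronic energy at B3LYP-D3(BJ)/def2-SVP in the gas phase. For the two sides I get a reaction energy of -16.0 kcal/mol between the separate, relaxed molecules of the two sides, in electronic energy at B3LYP-D3(BJ)/def2-SVP in the gas phase.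

I keep the functional and change the basis set. This single point yields a barrier that comes to 11.9 kcal/mol above the separated molecules, in electronic energy at B3LYP-D3(BJ)/def2-TZVP//B3LYP-D3(BJ)/def2-SVP in the gas phase. Between the two sides it has a reaction energy of -6.9 kcal/mol between the separate, relaxed molecules of the two sides, in electronic energy at B3LYP-D3(BJ)/def2-TZVP//B3LYP-D3(BJ)/def2-SVP in the gas phase. From B3LYP-D3(BJ)/def2-SVP to B3LYP-D3(BJ)/def2-TZVP//B3LYP-D3(BJ)/def2-SVP the barrier, counted from the separated molecules, rises by 7.0 kcal/mol; both barriers are in electronic energy in the gas phase.

Now I change the functional. I take M06-2X/def2-TZVP next. Here I find a barrier that comes to 7.7 kcal/mol above the separated molecules, in electronic energy at M06-2X/def2-TZVP//B3LYP-D3(BJ)/def2-SVP in the gas phase. For the two sides the computed value is a reaction energy of -19.1 kcal/mol between the separate, relaxed molecules of the two sides, in electronic energy at M06-2X/def2-TZVP//B3LYP-D3(BJ)/def2-SVP in the gas phase. From B3LYP-D3(BJ)/def2-SVP to M06-2X/def2-TZVP//B3LYP-D3(BJ)/def2-SVP the barrier, counted from the separated molecules, rises by 2.8 kcal/mol; both barriers are in electronic energy in the gas phase.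

One level remains, ωB97X-D/def2-TZVP. The calculation there comes out with a barrier that comes to 11.2 kcal/mol above the separated molecules, in electronic energy at ωB97X-D/def2-TZVP//B3LYP-D3(BJ)/def2-SVP in the gas phase. It also returns a reaction energy of -13.6 kcal/mol between the separate, relaxed molecules of the two sides, in electronic energy at ωB97X-D/def2-TZVP//B3LYP-D3(BJ)/def2-SVP in the gas phase. From B3LYP-D3(BJ)/def2-SVP to ωB97X-D/def2-TZVP//B3LYP-D3(BJ)/def2-SVP the barrier, counted from the separated molecules, rises by 6.3 kcal/mol; both barriers are in electronic energy in the gas phase.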